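`F[C:13]1=[CH:10][CH2:11][CH2:4][CH:6]=[CH:2]1.N#C/[CH:5]=[CH:9]/C#N`

Which bonds change in the step below, and how high is its barrier? Fluorine sits on C13, which is joined through C10 to the reacting carbon C11 and through C2 and C6 to the reacting carbon C4, and a cyano group sits on each of the reacting carbons C5 and C9: `F[C:13]1=[CH:10][CH2:11][CH2:4][CH:6]=[CH:2]1.N#C/[CH:5]=[CH:9]/C#N>>F[c:13]1[cH:10][cH:11][cH:4][cH:6][cH:2]1.N#C[CH2:5][CH2:9]C#N`. As drawn, from left to right, this step is a transfer of two hydrogens from a dihydroarene to an alkene, drawn as one step.

The ring molecule, `F[C:13]1=[CH:10][CH2:11][CH2:4][CH:6]=[CH:2]1`, is a six-membered carbon ring with the double bonds C13-C10 and C6-C2, joined by the single bond C2-C13. C11 and C4 are its two saturated carbons. They are bonded to each other, and each is a methylene group bearing two hydrogens. H11 on C11 and H4 on C4 are the two that transfer. The alkene, `N#C/[CH:5]=[CH:9]/C#N`, is an open-chain dinitrile with its cyano groups trans across the double bond C5-C9, and each of C5 and C9 also bears one hydrogen.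

Two bonds break, C11-H11 and C4-H4. Two bonds form, H11-C5 and H4-C9. H11 thus passes from C11 to C5, and H4 passes from C4 to C9. In the ring, C11-C4, C11-C10, C4-C6 and C2-C13, all single as drawn, gain double-bond character. C6-C2 and C13-C10, double as drawn, become bonds of a benzene ring. C5-C9 drops to a single bond. What is new on the product side is the benzene ring of fluorobenzene, `F[c:13]1[cH:10][cH:11][cH:4][cH:6][cH:2]1`, where C11 and C4 each bear one hydrogen, and the saturated chain of `N#C[CH2:5][CH2:9]C#N`, where C5 and C9 are methylene carbons that each bear a cyano group.

Both barriers are electronic energies in the gas phase, counted from the separated molecules, on geometries from B3LYP-D3(BJ)/def2-SVP. This step's barrier reads 26.8 kcal/mol at B3LYP/def2-SVP and 19.3 kcal/mol at B3LYP-D3(BJ)/def2-SVP, a move by -7.5 kcal/mol. Over 32 steps of the class, computed alike, that change has a median of -8.2 kcal/mol; its middle eight tenths run from -10.6 kcal/mol to -5.3 kcal/mol: this step lies inside that span. Add the class's median to a barrier at B3LYP/def2-SVP: in eight of ten or more of these steps the sum lay within 2.9 kcal/mol of the barrier at B3LYP-D3(BJ)/def2-SVP; on a next step of the class allow for as much. For this step too the sum came within the allowance: 18.6 kcal/mol, 0.7 kcal/mol from its barrier at B3LYP-D3(BJ)/def2-SVP; without the median added the miss is 7.5 kcal/mol; this step is one of the 32 steps counted. B3LYP-D3(BJ)/def2-SVP puts this step's barrier too low: on the same geometries ωB97M-V/def2-TZVP gives 30.2 kcal/mol.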